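Student: How high is the barrier when this amine hands two hydrogens to its own double bond, and how stretched are the breaking bonds at the saddle point?

Tutor: Let me begin with what a forecaster thought on seeing only the structures. The reactant is `C=C(C=O)OCC(C)N` and the product is `[H]/N=C(/C)COC(C)C=O`; with labels, the step is `C[CH:6](CO[C:5](C=O)=[CH2:7])[NH2:1]>>[H]/[N:1]=[C:6](/C)CO[CH:5](C=O)[CH3:7]`. Between the two drawings C6-H6 breaks and C5-H6 forms. In the same step N1-H1 breaks and C7-H1 forms. The drawn amine becomes an imine as N1-C6 goes from a single to a double bond, and the drawn carbon-carbon double bond becomes a single bond. The six reacting atoms form a ring at the transition state.

The forecaster pictured a double hydrogen transfer inside one molecule, which it thought would happen in a single event. It reasoned that H6 would behave like a hydride and that H1 would behave like a proton. In the forecaster's view the polarity of the receiving carbons was mismatched to these two hydrogens. The forecaster argued that C5 would be a poor place for a hydride-like hydrogen, and it argued that C7 would be a poor place for a proton-like one. It thought that the tether would constrain the transfer of H6 as well. From both points the forecaster concluded that the barrier should be large. The forecaster judged the exchange of bonds to be close to thermoneutral, so it expected a central transition state. It expected the transfer of H6 to be the more advanced of the two, so it guessed a greater stretch for C6-H6 than for N1-H1.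

Now to the geometry at the saddle point. The calculation gives C6-H6 measuring 1.23 Å at the transition state and N1-H1 measuring 1.47 Å. For the two new bonds it gives C5-H6 measuring 1.56 Å and C7-H1 measuring 1.28 Å. Lengths alone leave open how much each bond has changed, and for that we need a convention: charges are IAO charges and bond orders are Wiberg bond orders in the IAO basis, at B3LYP-D3(BJ)/def2-SVP on the data set's geometries. On the two breaking bonds: C6-H6 has made 35% of its change in bond order at the transition state, and N1-H1 has made 62% of its change in bond order. On the two forming bonds: C5-H6 has made 30% of its change in bond order, and C7-H1 has made 60% of its change in bond order. Over all four, the four forming and breaking bonds have made 47% of their change in bond order on average. The guess that the transfer of H6 would be the more advanced, with the greater stretch for C6-H6, does not hold: H1 is further along.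

Your question about height needs a convention too: the level is B3LYP-D3/TZVP in the gas phase and the energies are given in electronic energy, unless something else is named; a barrier is counted from the reactant as the data set optimised it on its own. The RGD1 data set gives the energies, at B3LYP-D3/TZVP; ours, on the set's geometries, are the bond orders and charges, at B3LYP-D3(BJ)/def2-SVP; the set assigned the saddle point to this reaction with a trained classifier, and it reports no path followed from it at a DFT level. For the forward direction the calculation gives a 63.3 kcal/mol barrier in electronic energy at B3LYP-D3/TZVP in the gas phase (above the reactant as the data set optimised it on its own). For the two sides set against each other it gives a reaction energy in electronic energy at B3LYP-D3/TZVP in the gas phase (between the molecules of the two sides, each as the data set optimised it on its own) that comes to -2.6 kcal/mol. For the way back it gives a reverse barrier in electronic energy at B3LYP-D3/TZVP in the gas phase (above the product as the data set optimised it on its own) that comes to 65.9 kcal/mol.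

Now the items one by one. On the barrier: the blind forecast of 45.0 kcal/mol for the barrier in electronic energy at B3LYP-D3/TZVP in the gas phase (above the reactant as the data set optimised it on its own) lies 18.3 kcal/mol under the calculated value. On the position of the transition state: the blind forecast that the transition state would be central holds: the transition state is central. On the carbon-hydrogen bond that breaks: the blind forecast of 1.40 Å for C6-H6 at the transition state is 0.17 Å longer than the calculated value. On the nitrogen-hydrogen bond that breaks: the forecast of 1.30 Å for N1-H1 is 0.17 Å shorter than the calculated value.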